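Look at what the drawing puts on and next to the reacting atoms: `[H]/[N:5]=[CH:9]\C.C/[CH:4]=[C:3](/C)N>>C[C@H:9]1[NH:5][C@@:3](C)(N)[C@H:4]1C`. What changes in this step is this: a carbon-carbon bond forms, a carbon-nitrogen bond forms, a carbon-carbon double bond becomes a single bond and a carbon-nitrogen double bond becomes a single bond; the class of this step holds steps that start from two molecules, taken from a public data set and computed anew, that share one pattern of such changes with it. The sorting looks at the changing bonds and at which of them share an atom, at nothing beyond in the molecules; the members hold up to 10 non-hydrogen atoms.

What are the two molecules? The first is a small imine: N5 carries one hydrogen, and C9, at the other end of its double bond, carries a hydrogen and a methyl group. The second is an enamine: C3 carries an amino group and a methyl group, and C4, at the other end of its double bond, carries a hydrogen and a methyl group. Which atoms join up? C4 bonds to C9, and C3 bonds to N5, so two bonds form between the molecules. C3-C4 drops to a single bond, and C9-N5 drops to a single bond. What do you get? A saturated ring of four atoms, an azetidine. C3 now has four non-hydrogen neighbours, two of them nitrogens: the amino nitrogen and the ring nitrogen N5. N5 has become a ring nitrogen bearing its hydrogen, and C4 and C9 are ring carbons, each with a hydrogen and a methyl group. The drawing fixes three stereocentres, at C3, C4 and C9.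

Barriers from the separated molecules, in electronic energy, in the gas phase, on geometries optimised at B3LYP-D3(BJ)/def2-SVP. The barrier of this step: 46.4 kcal/mol at M06-2X/def2-TZVP; 45.5 kcal/mol at ωB97M-V/def2-TZVP; the move, -0.9 kcal/mol. For that change the class's median is -1.0 kcal/mol over 85 steps computed alike; eight of ten lie between -2.0 kcal/mol and -0.4 kcal/mol; this step lies inside that span. Take the barrier at M06-2X/def2-TZVP of a next step computed alike and add the median of its class; the barrier at ωB97M-V/def2-TZVP should lie within 1.0 kcal/mol of that: eight of ten or more of the counted steps lay inside. If nothing is added, this step's barrier at M06-2X/def2-TZVP is 0.9 kcal/mol off the one at ωB97M-V/def2-TZVP; adding the median gives 45.4 kcal/mol and leaves 0.1 kcal/mol: within the allowance. This step is one of the 85 steps counted.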